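The question is which bonds change in the step `[H]/N=[C:5](\C)[C@H:6](O)[C:4](N)=[O:8]>>[H]/N=[C:5](\C)[O:8]/[C:4](N)=[CH:6]/O`, and what its barrier comes to in two kinds of calculation on one set of geometries. What is called its class here: steps of two public data sets, computed anew, whose bonds form, break and change in order between the same elements and in the same pattern as this one's.

As drawn, the reacting carbon C6 carries a hydroxyl group and one hydrogen, is a stereocentre, and stands between C5 and C4. C5 is an imine carbon: it bears a methyl group and a doubly bonded nitrogen that carries a hydrogen. C4 is the carbonyl carbon of a primary amide, with its amino group and the doubly bonded oxygen O8. The reactant `[H]/N=C(\C)[C@H](O)C(N)=O` is a primary amide whose carbon next to the carbonyl holds both the hydroxyl group and the imine carbon. Neither side of the arrow carries a formal charge, and neither side has a ring as drawn.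

The bonds to C5 change: C6-C5 breaks and C5-O8 forms. In the same step, C6-C4 rises to a double bond and C4-O8 drops to a single bond. The group that shifts from C6 to O8 is the whole unit of C5 with its methyl group and imine nitrogen. C6 and O8 are both bonded to C4, so this group crosses from one end of a three-atom chain to the other. No bond to hydrogen changes on either side of the arrow.

The product `[H]/N=[C:5](\C)[O:8]/[C:4](N)=[CH:6]/O` is an imidate: O8 now links C5 to C4, and a double bond joins C4, which keeps its amino group, to C6, which keeps its hydroxyl group and hydrogen and has ceased to be a stereocentre. At the saddle point the reacting atoms C5, C6, C4 and O8 form a ring of four atoms.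

On geometries from B3LYP-D3(BJ)/def2-SVP throughout: electronic energies in the gas phase, with barriers from the minimum at the reactant end of the path. The barrier of this step: 70.2 kcal/mol at B3LYP/def2-SVP; 70.6 kcal/mol at B3LYP-D3(BJ)/def2-SVP; the move, +0.4 kcal/mol. In its class, 241 steps computed alike, the same change comes to +0.3 kcal/mol in the median and to between -0.4 kcal/mol and +0.7 kcal/mol in eight of ten: this step lies inside that span. Between B3LYP/def2-SVP and B3LYP-D3(BJ)/def2-SVP the class's median move is small, +0.3 kcal/mol: on a next step of this class computed alike it is the allowance that counts: 0.7 kcal/mol around the barrier at B3LYP/def2-SVP with the median added, as in eight of ten or more of these steps. For this step the sum is 70.5 kcal/mol and the barrier at B3LYP-D3(BJ)/def2-SVP 70.6 kcal/mol: 0.1 kcal/mol apart, within the allowance; without the median added the miss is 0.4 kcal/mol; this step is itself among the 241 steps counted.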